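Start with what sits on the reacting atoms. In `CC[C:5](C)=[N+:2]=[N-:7]` the diazo carbon C5 carries an ethyl and a methyl group, and the chain runs on through N2 to the terminal N7. In `CS[C:1]#[CH:9]` the alkyne carbon C1 bears the methylthio group, while C9 has only a hydrogen. To reach `CC[C@@:5]1(C)[N:2]=[N:7][CH:9]=[C:1]1SC`, C5-C1 forms and N7-C9 forms, so a ring closes, and C1-C9 drops to a double bond while C5-N2 drops to a single bond. In the product C5 has four carbon or nitrogen neighbours and lies next to the sulfur-bearing carbon.

The forecaster reasoned that the two alkyl groups make the dipole rich in electrons. It reasoned that sulfur feeds electron density into the triple bond as well, so that the partners would lack a good donor and acceptor pairing. The forecaster thought that joining the fully substituted C5 to the substituted C1 would add to the cost, and it expected the climb to exceed that for an alkyne poor in electrons. For the energy of reaction, the forecaster argued that trading a triple bond and a cumulated dipole for two new single bonds in an unsaturated ring should release a great deal of energy. It expected that gain to be tempered by the quaternary carbon in the ring.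

Now a number is needed, and its convention comes with it: energies are given in electronic energy at ωB97M-V/def2-TZVP//B3LYP-D3(BJ)/def2-SVP in the gas phase, unless something else is named, and a barrier is counted from the separated molecules. For this saddle point, where the reacting atoms form a ring of five atoms, the calculation finds a barrier of 9.2 kcal/mol in electronic energy above the separated molecules at ωB97M-V/def2-TZVP//B3LYP-D3(BJ)/def2-SVP in the gas phase. On the height of the climb, the blind forecast of 19.0 kcal/mol for the barrier in electronic energy above the separated molecules at ωB97M-V/def2-TZVP//B3LYP-D3(BJ)/def2-SVP in the gas phase lies 9.8 kcal/mol over the calculated value. The blind forecast of -50.0 kcal/mol for the reaction energy in electronic energy between the separate, relaxed molecules of the two sides at ωB97M-V/def2-TZVP//B3LYP-D3(BJ)/def2-SVP in the gas phase lies 14.3 kcal/mol over the calculated value.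

That same saddle point can be quoted in other kinds of energy. Zero-point energy is the vibrational energy that a molecule keeps even at absolute zero. With it included, one obtains a barrier of 10.3 kcal/mol in electronic energy with zero-point energy above the separated molecules at ωB97M-V/def2-TZVP//B3LYP-D3(BJ)/def2-SVP in the gas phase. Next comes enthalpy: going from electronic energy to enthalpy at B3LYP-D3(BJ)/def2-SVP in the gas phase moves the barrier, counted from the separated molecules, by 0.5 kcal/mol, which counts as about the same. Free energy is a different matter, and going from electronic energy to free energy (harmonic, 1 atm) at B3LYP-D3(BJ)/def2-SVP in the gas phase raises the barrier, counted from the separated molecules, by 13.8 kcal/mol. Treating the low modes after Grimme gives a barrier of 23.5 kcal/mol in free energy (low modes after Grimme, 1 atm) above the separated molecules at ωB97M-V/def2-TZVP//B3LYP-D3(BJ)/def2-SVP in the gas phase. Changing the standard state of the harmonic value leaves a barrier of 21.2 kcal/mol in free energy (harmonic, 1 M) above the separated molecules at ωB97M-V/def2-TZVP//B3LYP-D3(BJ)/def2-SVP in the gas phase.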